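`C=[C:7](O)[OH:2].N[CH:6]=[O:4]`

Bonds to make and break here, by label, O2-C6, C7-O4 and C7-O2, all in this reaction: `C=[C:7](O)[OH:2].N[CH:6]=[O:4]>>C=[C:7](O)[O:4][C@H:6](N)[OH:2]`. The steps classed with this one are steps that start from two molecules, taken from a public data set and computed anew; they share one pattern of bonds with it: two carbon-oxygen bonds form, a carbon-oxygen bond breaks and a carbon-oxygen double bond becomes a single bond. The sorting looks at the changing bonds and at which of them share an atom, at nothing beyond in the molecules; the members hold up to 10 non-hydrogen atoms. The alkene `C=[C:7](O)[OH:2]` has two hydroxyl groups on one carbon: C7 carries the methylene group through its double bond, an unlabelled hydroxyl oxygen, and O2, a hydroxyl oxygen with its hydrogen. The partner `N[CH:6]=[O:4]` is formamide: C6 carries one hydrogen, an amino group and the carbonyl oxygen O4, and both molecules are neutral as drawn. C7-O2 breaks and O2-C6 forms, carrying O2 and its hydrogen from C7 over to C6. C7-O4 forms at the same carbon, and C6-O4 drops to a single bond. At the saddle point the reacting atoms form a ring of four atoms, running C7, O2, C6, O4 and back to C7. New in `C=[C:7](O)[O:4][C@H:6](N)[OH:2]` is O4 as a bridging oxygen between C7 and C6; C7 now bears O4 in place of O2, and C6 is a stereocentre bearing hydrogen, the amino group, O2 and O4. Counted from the separated molecules: electronic energies, gas phase, geometries from B3LYP-D3(BJ)/def2-SVP throughout. This step's barrier reads 69.5 kcal/mol at B3LYP/def2-SVP and 65.5 kcal/mol at B3LYP-D3(BJ)/def2-SVP, a move by -4.0 kcal/mol. Of its class 102 steps are computed alike: for them that move has a median of -4.5 kcal/mol, and eight of ten lie between -6.0 kcal/mol and -3.7 kcal/mol: this step lies inside that span. Add the class's median to a barrier at B3LYP/def2-SVP: in eight of ten or more of these steps the sum lay within 1.5 kcal/mol of the barrier at B3LYP-D3(BJ)/def2-SVP; on a next step of the class allow for as much. This step's own barriers, 69.5 kcal/mol at B3LYP/def2-SVP and 65.5 kcal/mol at B3LYP-D3(BJ)/def2-SVP, differ by 4.0 kcal/mol; once the median is added the distance is 0.5 kcal/mol (the sum: 65.0 kcal/mol): within the allowance. The 102 steps counted include this step.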